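The forecaster thought of a four-membered ring splitting across into two molecules when it saw `O=[C:6]1[CH2:1][C@@H:7](c2ccccc2F)[CH2:5]1>>O=[C:6]=[CH2:1].Fc1ccccc1[CH:7]=[CH2:5]`. As drawn, from left to right, this step is a [2+2] cycloreversion of a cyclobutanone to a ketene and an alkene. As drawn, the ring of `O=[C:6]1[CH2:1][CH:7](c2ccccc2F)[CH2:5]1` holds four carbons: the carbonyl carbon C6, the two methylene carbons C1 and C5 on either side of it, and C7, which bears the fluorophenyl group and links the two methylene carbons. C1-C7 and C5-C6 break, C1-C6 rises to a double bond in `C=C=O`, and C7-C5 rises to a double bond in `C=Cc1ccccc1F`.

The forecaster reasoned from the substituents. It argued that stretching C1-C7 would put radical character on the benzylic-type carbon C7. It reasoned that radical character on C1 would spread onto the carbonyl oxygen. The forecaster judged that breaking C5-C6 would leave the odd electron on an acyl carbon and on an unstabilized methylene, which it thought the poorer outcome. The forecaster expected C1-C7 to be long at the transition state and C5-C6 to be only modestly stretched. The forecaster argued that the cost of breaking two sigma bonds would govern the barrier, and that the aryl group and the position beside the carbonyl would bring it down. It thought that an entropy gain at the transition state would take a little more off the free energy barrier. It reasoned that the free energy change should be small. It concluded that the transition state should sit roughly midway and be central, despite the uneven bond lengths.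

The optimised structures now speak to these points, beginning with the two breaking bonds. In the calculation, the path runs from C1-C7 measuring 1.57 Å at the reactant end of the path to C1-C7 measuring 2.79 Å at the transition state. The forecast of 2.25 Å for C1-C7 came out 0.54 Å too short. The other breaking bond runs from C5-C6 measuring 1.53 Å at the reactant end of the path to C5-C6 measuring 1.73 Å at the transition state. The forecast of 1.75 Å for C5-C6 came out 0.02 Å too long, which counts as a hit.

Electronic structure gives a second view of the same geometry. By bond order is meant the Wiberg bond order in the IAO basis, by charge the IAO charge, at B3LYP-D3(BJ)/def2-SVP. Turning to the atoms of the ring, the calculation has -0.31 e on C1 at the reactant end of the path and -0.41 e on C1 at the transition state. The aryl-bearing carbon shows -0.11 e on C7 at the reactant end of the path and -0.03 e on C7 at the transition state. The two breaking bonds stand at a C1-C7 bond order of 0.19 and a C5-C6 bond order of 0.64. The other two ring bonds stand at a C1-C6 bond order of 1.47 and a C7-C5 bond order of 1.26. At the transition state, C1-C7 is further along than C5-C6. In terms of progress, C1-C7 has made 81% of its change in bond order at the transition state, and C5-C6 has made 33% of its change in bond order. The two breaking bonds have made 57% of their change in bond order on average, with a synchronicity of 0.58 at the transition state. The blind forecast that the transition state would be central holds: the saddle point is central.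

The energies remain to be discussed. Energies are given in free energy (low modes after Grimme, 1 atm) at ωB97M-V/def2-TZVP//B3LYP-D3(BJ)/def2-SVP in the gas phase, unless something else is named, and a barrier is counted from the reactant at its lowest located minimum. The step as drawn carries a reaction energy in free energy (low modes after Grimme, 1 atm) between the separate, relaxed molecules of the two sides at ωB97M-V/def2-TZVP//B3LYP-D3(BJ)/def2-SVP in the gas phase that comes to 8.5 kcal/mol. Turning to the surroundings, going from the gas phase to a conductor-like polarizable continuum model of acetonitrile at B3LYP-D3(BJ)/def2-SVP, in electronic energy, lowers the barrier, counted from the reactant at its lowest located minimum, by 2.0 kcal/mol. Going from the gas phase to the SMD (solvation model based on density) continuum model of toluene at B3LYP-D3(BJ)/def2-SVP, in electronic energy, moves the barrier, counted from the reactant at its lowest located minimum, by 0.5 kcal/mol, which counts as about the same. In the calculation, the barrier in free energy (low modes after Grimme, 1 atm) above the reactant at its lowest located minimum in the gas phase, always with the saddle point and the minima on both sides as optimised at B3LYP-D3(BJ)/def2-SVP, comes to 38.6 kcal/mol at B3LYP-D3(BJ)/def2-SVP, 39.3 kcal/mol at B3LYP/6-31G(d), 44.9 kcal/mol at M06-2X/6-311+G(d,p), 46.3 kcal/mol at ωB97X-D/def2-TZVP and 47.2 kcal/mol at ωB97M-V/def2-TZVP. The blind forecast of 46.0 kcal/mol for the barrier in free energy (low modes after Grimme, 1 atm) above the reactant at its lowest located minimum at ωB97M-V/def2-TZVP//B3LYP-D3(BJ)/def2-SVP in the gas phase came out 1.2 kcal/mol too low, which counts as a hit.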